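Start with what sits on the copper, and keep the whole step in view: `CC1(C)C(=O)N(c2cc[c:4]([Br:1])cc2)c2ncccc21.[Cu:3]<-1(<-[n]2ccccc2-c2cccc[n]21)[N:2]1C(=O)CCC1>>[Cu:3]<-1([N:2]2CCCC2=O)(<-[n]2c(cccc2)-c2cccc[n]12)([c:4]1ccc(cc1)N1C(=O)C(C)(c2c1nccc2)C)[Br:1]`

At the start Cu3 bears bipyridine and a deprotonated pyrrolidinone. An arrow in the drawing is a bond whose two electrons come from the ligand. The partner is a benzene ring with Br1 on C4, and para to C4 sits the nitrogen of a lactam ring, which is fused to a pyridine and carries geminal methyl groups. The two drawn molecules form one complex at the start. The neural network potential OrbMol v2 yielded the structures and energies. At the start the aryl halide lies beside the complex and is not bound to Cu3, so the barrier holds its whole approach. By the drawing, Cu3-C4 and Cu3-Br1 form, and C4-Br1 breaks. The step is the cleavage of an aryl-halogen bond at a neutral copper complex, an oxidative addition. The complex was taken as a singlet throughout.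

The forecaster saw the structures, the type of step, the method and a remark on the start, and no number. The forecaster read Cu3 as an electron-rich centre, with the bipyridine as a soft neutral chelate and the deprotonated pyrrolidinone pushing charge onto the metal through N2, and it took that amide donor as the main driving feature, lifting the filled metal orbitals that had to feed the antibonding orbital of C4-Br1. It judged, though, that copper holds its d electrons tightly and that reaching the trivalent state was hard, which pointed to a substantial barrier and an uphill step. The lactam nitrogen para to C4 seemed only mildly donating, its electrons shared with the carbonyl, while bromide counted as a harder leaving group than iodide and pushed the barrier up. It reasoned that stacking and dispersion contact between the aryl halide and the flat complex, partly lost at the saddle point, added to that estimate in the gas phase. The end form was pictured as crowded, with a weak trivalent metal centre whose new Cu3-C4 and Cu3-Br1 bonds only partly repaid the broken C4-Br1 bond. From the uphill step it expected a concerted and fairly late saddle point, with Cu3-C4 almost formed and C4-Br1 clearly stretched.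

Now the calculation. OrbMol v2 was fitted to ωB97M-V/def2-TZVPD; a small network taught at this level on similar steps corrected the electronic energies. Zero-point energy is left out of the electronic energies. Barriers count from the starting form, in gas-phase electronic energy, where nothing else is named. The climb tops out at a saddle point 37.4 kcal/mol above the start in electronic energy. A single conformer and arrangement of the partners was followed, and a lower one may exist. The guess for the barrier in electronic energy, 30.0 kcal/mol, was 7.4 kcal/mol too low. Counted from the start, the final form is 29.6 kcal/mol higher in electronic energy. The guess for end minus start in electronic energy, 13.0 kcal/mol, was 16.6 kcal/mol too low. The final form keeps an activation barrier of 7.8 kcal/mol in electronic energy for the way back. The step also carries a barrier that comes to 36.0 kcal/mol in free energy (298 K, one atmosphere, low modes after Grimme). Thermal terms stem from the potential without the correction. The free energy of the step at 298 K comes to 27.3 kcal/mol.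

Geometry next, starting with the bond that breaks. Before the step C4-Br1 is 1.90 Å, at the saddle point 2.24 Å, after the step 3.16 Å. For C4-Br1 at the saddle the forecast stood at 2.15 Å, 0.09 Å too short. Cu3-C4 goes from 2.05 Å in the transition state to 1.90 Å after the step. The guess of 2.00 Å for Cu3-C4 at the saddle proved 0.05 Å too short. Cu3-Br1 is 2.37 Å at the transition state and 2.36 Å after the step. At the transition state the angle C4-Cu3-Br1 is 60°, after the step 95°. Cu3-N2 is 1.96 Å at the saddle point and 1.89 Å after the step. The angle N2-Cu3-C4 runs from 97° at the saddle to 80° after the step. This is a single step of the cycle, from a complex treated as formed.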